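`O=[N+]([O-])c1cccc([C:6]2=[CH:5][C@H:4]3O[C@@H:7]2[CH:2]=[CH:9]3)c1`

On the drawn reactant a nitrophenyl ring sits on C6, with the nitro group meta to that link, and C6 stands right next to the bridgehead carbon C7. The reaction as drawn is `O=[N+]([O-])c1cccc([C:6]2=[CH:5][C@H:4]3O[C@@H:7]2[CH:2]=[CH:9]3)c1>>O=[N+]([O-])c1cccc(-[c:6]2[cH:5][cH:4]o[cH:7]2)c1.[CH:9]#[CH:2]`. As drawn, from left to right, this step is a retro-Diels-Alder loss of an alkyne from a 7-oxanorbornadiene to a furan.

The reactant has a bicyclic skeleton: two carbon bridges of two atoms each, and a single oxygen atom bridging C4 and C7. One carbon bridge is the double bond C5-C6, which carries the aryl group on C6 and one hydrogen on C5. The other carbon bridge is the double bond C2-C9, with one hydrogen on each carbon and no substituent. Each of the bridgeheads C4 and C7 carries one hydrogen, the bridging oxygen and two ring carbons. The aryl group is the only substituent on the skeleton, and C5 stands between it and C4. The nitro group, drawn with a positive nitrogen and a negative oxygen, is neutral overall and sits on the aryl ring, away from the bonds that change.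

Two bonds break: C4-C9 and C7-C2. These are the single bonds that tie the unsubstituted bridge to the bridgeheads. C2 and C9 leave as the alkyne, each with its one hydrogen, and C2-C9 goes from a double bond to a triple bond. In the remaining ring, C4-C5 rises to a double bond, C6-C7 rises to a double bond, and C5-C6 drops to a single bond. The new product ring is a five-membered furan, with four carbons and the oxygen, and the aryl group now stands on its ring carbon C6.

Geometries from B3LYP-D3(BJ)/def2-SVP; on them electronic energies in the gas phase, barriers from the reactant at its lowest located minimum. The barrier of this step: 36.8 kcal/mol at B3LYP-D3(BJ)/def2-SVP; 35.1 kcal/mol at B3LYP-D3(BJ)/def2-TZVP; the move, -1.7 kcal/mol. The 153 steps of its class computed alike show -1.6 kcal/mol in the median for that change, eight of ten between -2.4 kcal/mol and -1.2 kcal/mol: this step lies inside that span. In eight of ten or more of these steps the class's median, added to the barrier at B3LYP-D3(BJ)/def2-SVP, gave the barrier at B3LYP-D3(BJ)/def2-TZVP to within 0.8 kcal/mol: on a next step of the class computed alike allow for that much. Tried on this step: 35.2 kcal/mol expected, 35.1 kcal/mol found at B3LYP-D3(BJ)/def2-TZVP: off by 0.1 kcal/mol, inside the allowance.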